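Groups on the reacting atoms, as drawn: `O=[C:4]=[C:3](C(F)(F)F)C(F)(F)F.[CH:2]#[CH:8]>>O=[C:4]1[C:3](C(F)(F)F)(C(F)(F)F)[CH:8]=[CH:2]1`. C3 carries two trifluoromethyl groups and is double-bonded to C4. C4 bears neither a hydrogen nor a carbon substituent, and its other double bond goes to the oxygen. Those three atoms, the oxygen, C4 and C3, form the cumulated chain of the left-hand molecule, `O=C=C(C(F)(F)F)C(F)(F)F`. The other molecule, `[CH:2]#[CH:8]`, is acetylene: C2 and C8 are joined by a triple bond, and each bears one hydrogen and no other group. The two alkyne carbons are alike as drawn, and the labels are what tell them apart.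

The step drawn here, read from left to right, is a [2+2] cycloaddition of a ketene with an alkyne to a cyclobutenone.

Two bonds form, each joining one molecule to the other. C3-C8 forms, linking the carbon with the two trifluoromethyl groups to one alkyne carbon. C4-C2 forms, linking the carbon that bears the oxygen to the other alkyne carbon. Two existing bonds change order. C3-C4 drops to a single bond, and C2-C8 drops to a double bond. The carbon-oxygen double bond at C4 is drawn the same on both sides, the trifluoromethyl groups stay on C3, and each alkyne carbon keeps its hydrogen. No bond breaks as drawn.

New in `O=[C:4]1[CH:2]=[CH:8][C:3]1(C(F)(F)F)C(F)(F)F` is a ring of four carbons, running C4, C3, C8, C2 and back to C4. C3 now bears two ring bonds and both trifluoromethyl groups, C4 is a ring carbonyl carbon, and C2 and C8 are the ring's alkene carbons, each with its hydrogen.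

The geometries come from B3LYP-D3(BJ)/def2-SVP; the barriers, electronic energies in the gas phase, count from the separated molecules. From B3LYP/def2-SVP to B3LYP-D3(BJ)/def2-SVP this step's barrier goes from 31.2 kcal/mol to 26.1 kcal/mol: by -5.1 kcal/mol. Among the 33 steps of its class computed alike the median move is -6.1 kcal/mol; between -8.1 kcal/mol and -4.7 kcal/mol lie eight of ten: this step lies inside that span. A next step of this class computed alike: its barrier at B3LYP/def2-SVP plus the class's median, give or take 2.0 kcal/mol, is what to expect at B3LYP-D3(BJ)/def2-SVP: it held in eight of ten or more of these steps. For this step too the sum came within the allowance: 25.1 kcal/mol, 1.0 kcal/mol from its barrier at B3LYP-D3(BJ)/def2-SVP; without the median added the miss is 5.1 kcal/mol; this step is one of the 33 steps counted.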